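What does this step's barrier come to in two kinds of calculation on one set of geometries, and what do I allow for on a next step of its class?

Start with the groups as drawn in `O=[C:6](O)[O:1]O.C=[CH:4]C>>C=[C:4](C)[C:6](=O)O.O[OH:1]`: C6 bears a carbonyl oxygen, a hydroxyl group and a hydroperoxy group attached through O1, while C4, the central carbon of propene, bears H4, a methyl group and a double bond to a methylene end.

The steps classed with this one are steps that start from two molecules, taken from a public data set and computed anew; they share one pattern of bonds with it: a carbon-carbon bond forms, a hydrogen-oxygen bond forms, a carbon-hydrogen bond breaks and a carbon-oxygen bond breaks.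

Membership goes by the changing bonds and by which of them share an atom, not by what else the molecules bear; the largest member has 10 non-hydrogen atoms.

Neither molecule bears a formal charge as drawn. Each bond that breaks lies inside one reactant: C6-O1 breaks in the carbonyl compound, and C4-H4 breaks in propene. Each bond that forms joins an atom of one reactant to an atom of the other: C4-C6 forms between the two carbons, and H4-O1 forms between the hydrogen from propene and the oxygen of the hydroperoxy group. At the saddle point C4, C6, O1 and H4 stand in a ring of four atoms. The products are methacrylic acid, with C6 now a carboxyl carbon on C4, and hydrogen peroxide, with the former H4 now on O1.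

Electronic energies in the gas phase, barriers from the separated molecules; both levels on geometries from B3LYP-D3(BJ)/def2-SVP.

At B3LYP/def2-SVP this step's barrier is 70.7 kcal/mol, at B3LYP-D3(BJ)/def2-SVP 65.6 kcal/mol: a move by -5.1 kcal/mol.

Its class, 72 steps computed alike, has a median of -5.5 kcal/mol for that change, with eight of ten from -7.0 kcal/mol to -4.1 kcal/mol: this step lies inside that span.

For a next step of this class computed alike, add the class's median to its barrier at B3LYP/def2-SVP and allow 1.5 kcal/mol either way for the barrier at B3LYP-D3(BJ)/def2-SVP: in the class itself that held for eight of ten or more of the steps.

For this step the sum of 70.7 kcal/mol and the median is 65.2 kcal/mol; the barrier at B3LYP-D3(BJ)/def2-SVP is 65.6 kcal/mol, 0.4 kcal/mol away, within the allowance; without the median the distance is 5.1 kcal/mol.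

This step belongs to the 72 steps counted.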